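`C/[CH:8]=[CH:3]\[C:5](=O)[CH:2](C)O`

Take the ring of four atoms in which the bonds change, C2, C5, C3 and C8, and trust only what the drawn reaction shows: `C/[CH:8]=[CH:3]\[C:5](=O)[CH:2](C)O>>C[CH:8]([CH:3]=[C:5]=O)[CH:2](C)O`. On the left, C5 carries a doubly bonded oxygen and has two carbon neighbours, C2 and C3. C2 also bears a methyl group, a hydroxyl group and a hydrogen. C3 is doubly bonded to C8, and C8 carries the other methyl group. On the right, C2 is bonded to C8, and C5 is doubly bonded to both C3 and its oxygen.

Check the changes bond by bond. C2-C8 forms. C2-C5 breaks. C5-C3 rises to a double bond. C3-C8 drops to a single bond. Walk the ring once more: C2 to C5, C5 to C3, C3 to C8, and C8 back to C2 by the new link. So C2, with its methyl and hydroxyl groups, has changed its carbon partner: C5 on the left, C8 on the right.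

The drawing stays silent on what that shift costs and on where the atoms stand at the top of the path. A sceptic asks for the terms of any number. Terms, then: what follows is electronic energy at B3LYP-D3(BJ)/def2-SVP in the gas phase wherever nothing else is named, with each barrier counted from the minimum at the reactant end of the path. The charges are IAO charges and the bond orders are of Wiberg's kind, in the IAO basis.

Where do C2-C8 and C2-C5 stand at the opening of the stretch? At 2% of the stretch of the path in which the bonds change the electronic energy at B3LYP-D3(BJ)/def2-SVP in the gas phase is 39.1 kcal/mol above the minimum at the reactant end of the path, with C2-C8 at 2.64 Å (bond order 0.01), C2-C5 at 1.74 Å (0.85).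

As for the profile, the path has a single stage. And where, in that stretch, does the transition state lie? The transition state lies at 36% of the stretch of the path in which the bonds change. How high does it stand? The climb comes out as a barrier in electronic energy above the minimum at the reactant end of the path at B3LYP-D3(BJ)/def2-SVP in the gas phase that comes to 84.7 kcal/mol. Beside it stands a barrier in electronic energy above the minimum at the reactant end of the path at ωB97M-V/def2-TZVP//B3LYP-D3(BJ)/def2-SVP in the gas phase that comes to 91.1 kcal/mol.

How far has the bond order moved at that saddle point, counted over C2-C8 and C2-C5? The two forming and breaking bonds have made 43% of their change in bond order at the transition state, on average: by that measure (under 40% early, over 60% late) it is central; where it lies on the way, in per cent of the stretch, is another measure.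

Check the far side of the saddle point too: what is left of C2-C5 there, and what has become of C2-C8? At 77% of the stretch of the path in which the bonds change the electronic energy at B3LYP-D3(BJ)/def2-SVP in the gas phase is 49.9 kcal/mol above the minimum at the reactant end of the path, with C2-C8 at 2.10 Å (bond order 0.74), C2-C5 at 2.55 Å (0.04). At 77% of that stretch the path is not yet at its end: the energy there lies 45.6 kcal/mol above the minimum at the product end of the path. The calculation finds a reaction energy of 4.3 kcal/mol in electronic energy between the minima at the two ends of the path at B3LYP-D3(BJ)/def2-SVP in the gas phase.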